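What a forecaster could see in this case was limited to the drawn structures, the bonds that change, the level and the medium; no number of the calculation was available, neither an energy nor a distance nor a charge. The reaction as drawn is `C[S@:7](=[O:6])[S:2][CH2:3]c1ccc(Br)cc1>>C[S:7][OH:6].Brc1ccc([CH:3]=[S:2])cc1`. As drawn, from left to right, this step is a syn elimination of a thiosulfinate over five centres, giving a thiocarbonyl compound and a sulfenic acid.

Reading the drawing, S7 carries the methyl group and O6, and it is bonded to S2. S2 is bonded in turn to the benzylic carbon C3, which bears H3 and the para-bromophenyl ring. In the step as written, H3 passes from C3 to O6: the new H3-O6 bond forms, H3-C3 breaks, and S2-S7 breaks as well. C3-S2 rises to a double bond in the thiocarbonyl product, and S7-O6 drops to a single bond in the sulfenic acid. The atoms C3, H3, O6, S7 and S2 make up the ring of five atoms at the transition state.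

The forecaster reasoned that stretching the long and weak S2-S7 bond would cost little. It reasoned, mistakenly, that the lone pair of S2 would develop readily into a double bond to C3; in such an elimination the new π bond takes its electrons from the breaking H3-C3 bond, and S2 keeps its lone pairs. The forecaster expected the para-bromophenyl ring to spread the partial negative charge that would build on C3, and it judged the effect of the bromine to be small but helpful. The forecaster argued that the new bond to oxygen would partly pay for the cleavage at carbon. The loss of double-bond character at the sulfinyl group should oppose all this, and the five-membered transition ring should do the same. Together they should keep the barrier above a trivial value. The forecaster guessed one figure for the barrier from this balance, and it guessed a length for each of the two bonds to H3. It expected the hydrogen to be in mid-transfer at the transition state, and it pictured that point in the middle of the path, neither clearly early nor late.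

The height of the climb is the next matter. The setting, unless another is named: electronic energy, B3LYP-D3(BJ)/def2-TZVP//B3LYP-D3(BJ)/def2-SVP, the gas phase, with a barrier measured from the reactant at its lowest located minimum. The climb to the transition state comes out as a 22.4 kcal/mol barrier at B3LYP-D3(BJ)/def2-TZVP//B3LYP-D3(BJ)/def2-SVP in the gas phase, in electronic energy, above the reactant at its lowest located minimum. The blind forecast of 27.0 kcal/mol for the barrier in electronic energy above the reactant at its lowest located minimum at B3LYP-D3(BJ)/def2-TZVP//B3LYP-D3(BJ)/def2-SVP in the gas phase came out 4.6 kcal/mol too high. The step as a whole carries a 20.0 kcal/mol reaction energy at B3LYP-D3(BJ)/def2-TZVP//B3LYP-D3(BJ)/def2-SVP in the gas phase, in electronic energy, between the separate, relaxed molecules of the two sides.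

Turn now to the geometry of the saddle point, beginning with the hydrogen and its two partners. The new bond to H3 stands as H3-O6 at 0.98 Å at the product end of the path; the saddle point has H3-O6 at 1.25 Å at the transition state. The forecast of 1.25 Å for H3-O6 came out exactly right, which counts as a hit. The bond that H3 leaves starts from H3-C3 at 1.10 Å at the reactant end of the path, and the saddle point has H3-C3 at 1.36 Å at the transition state. The forecast of 1.38 Å for H3-C3 came out 0.02 Å too long, which counts as a hit. The sulfur-sulfur bond runs from S2-S7 at 2.23 Å at the reactant end of the path to S2-S7 at 2.55 Å at the transition state. The ring of five atoms has an angle H3-C3-S2-S7 of -3° at the transition state.

Lengths alone leave open how the electrons are shared among these atoms. The bond orders are of Wiberg's kind, in the IAO basis and the charges are IAO charges, at B3LYP-D3(BJ)/def2-SVP. The optimised structure carries an H3-O6 bond order of 0.44 at the transition state and an H3-C3 bond order of 0.44. The bond order of H3-C3 at the transition state, 0.44, and that of S2-S7, 0.44, are about the same. Around the ring, the structure has a C3-S2 bond order of 1.30 at the transition state and an S7-O6 bond order of 1.11.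

The charges of the atoms that exchange the hydrogen can be read beside their starting values. The migrating hydrogen appears as H3 with a charge of 0.16 e at the reactant end of the path and then as H3 with a charge of 0.25 e at the transition state. The sulfinyl oxygen starts as O6 with a charge of -0.80 e at the reactant end of the path and stands as O6 with a charge of -0.65 e at the transition state. Its sulfur neighbour starts as S7 with a charge of 0.96 e at the reactant end of the path and stands as S7 with a charge of 0.72 e at the transition state.

How far has each bond come at the saddle point? H3-C3 has made 54% of its change in bond order, and H3-O6 has made 51% of its change in bond order. At the transition state, H3-C3 and H3-O6 are about equally far along. S2-S7 has made 47% of its change in bond order at the transition state. Seen along the whole reaction coordinate, along the path H3-C3 and H3-O6 change together, and the path runs in one stage. The three forming and breaking bonds have made 51% of their change in bond order on average at the transition state, with a synchronicity of 0.97 at the transition state. The blind forecast that the transition state would be central holds: the transition state is central.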